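Two bonds have to be made in `C[C:3]#[N+:9][O-:4].C1C[C:8](=[O:2])C1>>C[C:3]1=[N:9][O:4][C:8]2(CCC2)[O:2]1`: C3-O2 and O4-C8. No bond is drawn as breaking outright, yet two drawn bonds change: C3-N9 goes from a triple bond to a double bond, and O2-C8 drops to a single bond. The formal charges on N9 and O4 are absent from the product. There C3, N9, O4, C8 and O2 make up a five-membered ring, and the four-membered ring of the ketone remains, with C8 as the atom shared by both rings. The step drawn here, read from left to right, is a 1,3-dipolar cycloaddition of a nitrile oxide to a carbonyl group.

How high is the saddle point between these structures, and what does a single figure for that height mean? Which kind of energy does it use, and from which starting point is it counted? A discussion of this case needs a convention before it needs a number. Throughout this discussion, unless something else is named, an energy here is an electronic energy at ωB97M-V/def2-TZVP on geometries from B3LYP-D3(BJ)/def2-SVP in the gas phase, and a barrier is counted from the separated molecules. On that footing the step has a barrier of 12.1 kcal/mol in electronic energy above the separated molecules at ωB97M-V/def2-TZVP//B3LYP-D3(BJ)/def2-SVP in the gas phase.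

The bare electronic energy opens a sequence of kinds of energy. Including the zero-point term, the calculation yields a barrier of 13.5 kcal/mol in electronic energy with zero-point energy above the separated molecules at ωB97M-V/def2-TZVP//B3LYP-D3(BJ)/def2-SVP in the gas phase. The enthalpy counterpart is a barrier of 12.6 kcal/mol in enthalpy above the separated molecules at ωB97M-V/def2-TZVP//B3LYP-D3(BJ)/def2-SVP in the gas phase. The free energy of activation is the free-energy difference between the saddle point and its starting state, the quantity that transition state theory places in the exponent of the rate constant. The first free-energy figure for this step is a barrier of 25.4 kcal/mol in free energy (harmonic, 1 atm) above the separated molecules at ωB97M-V/def2-TZVP//B3LYP-D3(BJ)/def2-SVP in the gas phase. The treatment of the low modes is the next choice, and it yields a barrier of 25.3 kcal/mol in free energy (low modes after Grimme, 1 atm) above the separated molecules at ωB97M-V/def2-TZVP//B3LYP-D3(BJ)/def2-SVP in the gas phase. The standard state is a further choice, which brings a barrier of 23.5 kcal/mol in free energy (harmonic, 1 M) above the separated molecules at ωB97M-V/def2-TZVP//B3LYP-D3(BJ)/def2-SVP in the gas phase. Both choices applied at once produce a barrier of 23.4 kcal/mol in free energy (low modes after Grimme, 1 M) above the separated molecules at ωB97M-V/def2-TZVP//B3LYP-D3(BJ)/def2-SVP in the gas phase.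

So far every figure starts from the separated molecules. What becomes of the count when it starts from the complex that the two partners form, the minimum at the reactant end of the path? That zero brings a barrier of 19.4 kcal/mol in electronic energy above the complex of the two partners at ωB97M-V/def2-TZVP//B3LYP-D3(BJ)/def2-SVP in the gas phase. The corresponding free-energy figure is a barrier of 23.0 kcal/mol in free energy (harmonic, 1 M) above the complex of the two partners at ωB97M-V/def2-TZVP//B3LYP-D3(BJ)/def2-SVP in the gas phase.

Where does the step lead? The path has a reaction energy in electronic energy between the minima at the two ends of the path at B3LYP-D3(BJ)/def2-SVP in the gas phase that comes to -23.6 kcal/mol. The step has a reaction energy in electronic energy between the minima at the two ends of the path at ωB97M-V/def2-TZVP//B3LYP-D3(BJ)/def2-SVP in the gas phase that comes to -32.1 kcal/mol.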